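Notes to self on this cycloaddition, frontier orbitals up front. To fix the names: partner A is `[CH:7]#[N+:9][O-:5]`, which bears O5, C7 and N9, and partner B is `CC(=O)O[CH:3]=[C:4](C)C`, which bears C3 and C4. The orbital energies come out as the HOMO of partner A at -7.5 eV at B3LYP-D3(BJ)/def2-SVP and the LUMO of partner A at 0.3 eV at B3LYP-D3(BJ)/def2-SVP. On the other side stand the HOMO of partner B at -6.3 eV at B3LYP-D3(BJ)/def2-SVP and the LUMO of partner B at -0.2 eV at B3LYP-D3(BJ)/def2-SVP. Which pairing of filled and empty orbital lies closer? Here the gap from the HOMO of partner A to the LUMO of partner B at B3LYP-D3(BJ)/def2-SVP, 7.3 eV, is larger than the gap from the HOMO of partner B to the LUMO of partner A at B3LYP-D3(BJ)/def2-SVP, 6.7 eV. Which way does charge actually move at the saddle point? For what follows, the bond orders are of Wiberg's kind, in the IAO basis and the charges are IAO charges, at B3LYP-D3(BJ)/def2-SVP. By that count, partner B has given up 0.09 e of charge at the transition state.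

Now the drawn structures. Partner A is a chain of three heavy atoms, C7, N9 and O5, drawn with a positive formal charge on N9 and a negative one on O5. Partner B is an alkene: C3 carries the acetoxy group and a hydrogen, C4 carries two methyl groups. The whole step is `[CH:7]#[N+:9][O-:5].CC(=O)O[CH:3]=[C:4](C)C>>CC(=O)O[C@H:3]1[O:5][N:9]=[CH:7][C:4]1(C)C`. Two new bonds are needed: C7-C4 forms and O5-C3 forms. The triple bond C7-N9 drops to a double bond, and C4-C3 drops to a single bond. The product ring has five atoms, with the acetoxy carbon C3 next to the ring oxygen and the dimethyl carbon C4 next to C7.

Questions to carry to the transition state: do the two new bonds close in one go, and how do their lengths compare there? On the course of the path, the path runs in one stage. At the saddle point the reacting atoms form a ring of five, and the optimised structure has lengths of 2.18 Å for C7-C4 and 2.43 Å for O5-C3 at the transition state. In bond-order terms, the bond order of C7-C4 at the transition state, 0.31, is larger than that of O5-C3, 0.19. As for the sequence, along the path O5-C3 lags behind C7-C4. What does the motion across the saddle consist of? There is a single imaginary frequency of 444i cm-1, and of the stretching of the two forming bonds in the imaginary mode, C7-C4 makes up 78%. Where between the two ends does this point lie? Computed progress says that on average the two forming bonds stand at 26% of their change in bond order at the transition state, and this is an early transition state.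

Energies next. Convention for these notes: energies are given in electronic energy at ωB97M-V/def2-TZVP//B3LYP-D3(BJ)/def2-SVP in the gas phase, unless something else is named, and a barrier is counted from the separated molecules. What does it cost to bend each partner into shape? In the calculation, the electronic distortion energy of partner B at B3LYP-D3(BJ)/def2-SVP in the gas phase, 7.1 kcal/mol, is smaller than that of partner A, 19.7 kcal/mol. The bookkeeping is that the 19.7 kcal/mol of electronic energy to distort partner A, the 7.1 kcal/mol of electronic energy to distort partner B and the electronic interaction energy of -14.0 kcal/mol between them add up to the barrier of 12.8 kcal/mol in electronic energy above the separated molecules at B3LYP-D3(BJ)/def2-SVP in the gas phase. How high is the climb with other functionals on the same geometries? The answer: keeping the structures of the saddle point and of the minima on both sides as B3LYP-D3(BJ)/def2-SVP gave them, the barrier in electronic energy above the separated molecules in the gas phase is 12.8 kcal/mol at B3LYP-D3(BJ)/def2-SVP, 17.4 kcal/mol at M06-2X/6-311+G(d,p), 16.4 kcal/mol at M06-2X/6-31G(d), 16.8 kcal/mol at ωB97X-D/def2-SVP and 17.5 kcal/mol at ωB97M-V/def2-TZVP. Where does the step end? The ring closure finishes with a reaction energy in electronic energy between the separate, relaxed molecules of the two sides at ωB97M-V/def2-TZVP//B3LYP-D3(BJ)/def2-SVP in the gas phase that comes to -52.0 kcal/mol.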